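Start with what sits where. The three-atom partner `[CH:6]#[N+:1][NH-:5]` is a short chain: C6 carries one hydrogen and is drawn triply bonded to N1, which bears the formal positive charge, and N1 is joined to N5, an end nitrogen with one hydrogen and the formal negative charge. The alkene `C[C:9](C#N)=[CH2:8]` has two different ends. C8 is a plain methylene end. C9 carries both a methyl group and a cyano group and has no hydrogen of its own.

The product `C[C@:9]1(C#N)[CH:6]=[N:1][NH:5][CH2:8]1` tells which end meets which. C6-C9 forms, and N5-C8 forms. The carbon end of the chain goes to the substituted alkene carbon, the nitrogen end to the methylene carbon. That closes a five-membered ring in which C9 is a carbon with four carbon neighbours. Within the drawn structures, C6-N1 drops to a double bond and C9-C8 drops to a single bond.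

Three things are open. Do the two new bonds close in one go, or does one end bite and leave an intermediate? Where along the way does the top of the hill sit? And how high is it?

Two conventions are needed for the walk along the path. On energies: unless something else is named, an energy here is an electronic energy at B3LYP-D3(BJ)/def2-SVP in the gas phase, and a barrier is counted from the complex of the two partners. On bonds: by bond order is meant the Wiberg bond order in the IAO basis.

Begin at the top of the hill and look at the two gaps that have to close, carbon to carbon on the substituted side and nitrogen to carbon on the methylene side. In the calculation, 39% into the stretch of the path in which the bonds change, the electronic energy at B3LYP-D3(BJ)/def2-SVP in the gas phase stands at 12.4 kcal/mol above the complex of the two partners; C6-C9 is 2.37 Å long (bond order 0.23), N5-C8 is 2.26 Å long (0.30). The reacting atoms form a ring of five atoms at this point.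

This is the point that sets the climb. The path's own geometry level gives a barrier in electronic energy above the complex of the two partners at B3LYP-D3(BJ)/def2-SVP in the gas phase that comes to 12.4 kcal/mol. Re-evaluating the energy on the same geometries yields a barrier in electronic energy above the complex of the two partners at ωB97M-V/def2-TZVP//B3LYP-D3(BJ)/def2-SVP in the gas phase that comes to 12.8 kcal/mol.

Now go to the product end of the path. The things to watch are again the two new contacts, and where the energy stands relative to the starting complex. Computed there, 97% into the stretch of the path in which the bonds change, the electronic energy at B3LYP-D3(BJ)/def2-SVP in the gas phase stands at 38.3 kcal/mol below the complex of the two partners; C6-C9 is 1.68 Å long (bond order 0.88), N5-C8 is 1.62 Å long (0.92).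

That leaves the question of sequence for the two ring-closing bonds. Does the methylene end or the substituted end go by itself? The computed bond orders were followed over the whole path, and along the path N5-C8 and C6-C9 change together.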